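I start with the drawing: `COc1cccc[c:4]1[O:1][C:3](SC)=[S:7]>>COc1cccc[c:4]1[S:7][C:3](SC)=[O:1]`. C4 is a carbon of the benzene ring. The ring carbon next to C4 carries a methoxy group. On the left, C4 holds O1 and O1 holds C3. C3 carries a methylthio group and is double-bonded to S7. On the right, C4 holds S7, and C3 is double-bonded to O1. The methylthio group stays on C3. As drawn, from left to right, this step is a 1,3 shift of an aryl group from oxygen to sulfur in O-aryl thiono compounds.

I write down the changes. C4-S7 forms and C4-O1 breaks. O1-C3 rises to a double bond. C3-S7 drops to a single bond.

Now my questions. How high is the saddle point between the two ends? From which point do I count it? Does the number move when I keep the geometries and change the level? Does it move in a continuum solvent? Where does the step lead?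

I need a convention before I quote any energy. The setting, unless another is named: electronic energy, ωB97M-V/def2-TZVP//B3LYP-D3(BJ)/def2-SVP, the gas phase, with a barrier measured from the reactant at its lowest located minimum. For the height, the calculation finds a 43.1 kcal/mol barrier above the reactant at its lowest located minimum, in electronic energy at ωB97M-V/def2-TZVP//B3LYP-D3(BJ)/def2-SVP in the gas phase.

One molecule reacts here, so I have a single reactant to look at. I still want the count from the end of the path itself. From there I get a 43.1 kcal/mol barrier above the minimum at the reactant end of the path, in electronic energy at ωB97M-V/def2-TZVP//B3LYP-D3(BJ)/def2-SVP in the gas phase.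

Next I change the level. One set of structures, the saddle point and the minima on both sides as optimised at B3LYP-D3(BJ)/def2-SVP, gives a barrier in electronic energy above the reactant at its lowest located minimum in the gas phase of 41.5 kcal/mol at B3LYP-D3(BJ)/def2-SVP, 45.3 kcal/mol at M06-2X/6-311+G(d,p), 40.2 kcal/mol at PBE0-D3(BJ)/def2-TZVP, 43.5 kcal/mol at ωB97X-D/def2-TZVP and 43.1 kcal/mol at ωB97M-V/def2-TZVP.

I hold each level against the one that made the geometries. Going from B3LYP-D3(BJ)/def2-SVP to M06-2X/6-311+G(d,p)//B3LYP-D3(BJ)/def2-SVP, in electronic energy in the gas phase, raises the barrier, counted from the reactant at its lowest located minimum, by 3.8 kcal/mol. On the same footing, going from B3LYP-D3(BJ)/def2-SVP to ωB97X-D/def2-TZVP//B3LYP-D3(BJ)/def2-SVP, in electronic energy in the gas phase, raises the barrier, counted from the reactant at its lowest located minimum, by 2.0 kcal/mol. The third comparison is this: going from B3LYP-D3(BJ)/def2-SVP to PBE0-D3(BJ)/def2-TZVP//B3LYP-D3(BJ)/def2-SVP, in electronic energy in the gas phase, lowers the barrier, counted from the reactant at its lowest located minimum, by 1.3 kcal/mol.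

Now I put a continuum around the molecule. The barrier, counted from the reactant at its lowest located minimum, moves by 0.7 kcal/mol on the way from the gas phase into a conductor-like polarizable continuum model of acetonitrile, at B3LYP-D3(BJ)/def2-SVP, in electronic energy: the two values count as about the same. With the second model of that solvent, the barrier, counted from the reactant at its lowest located minimum, moves by 0.9 kcal/mol on the way from the gas phase into the SMD (solvation model based on density) continuum model of acetonitrile, at B3LYP-D3(BJ)/def2-SVP, in electronic energy: the two values count as about the same. I turn to the other solvent. The barrier, counted from the reactant at its lowest located minimum, moves by 0.3 kcal/mol on the way from the gas phase into a conductor-like polarizable continuum model of toluene, at B3LYP-D3(BJ)/def2-SVP, in electronic energy: the two values count as about the same. Its second model comes next: the barrier, counted from the reactant at its lowest located minimum, moves by 0.6 kcal/mol on the way from the gas phase into the SMD (solvation model based on density) continuum model of toluene, at B3LYP-D3(BJ)/def2-SVP, in electronic energy: the two values count as about the same.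

That leaves the end of the path. The step has a reaction energy of -15.9 kcal/mol between the minima at the two ends of the path, in electronic energy at ωB97M-V/def2-TZVP//B3LYP-D3(BJ)/def2-SVP in the gas phase. The same step has a reaction energy of -14.3 kcal/mol between the minima at the two ends of the path, in electronic energy at B3LYP-D3(BJ)/def2-SVP in the gas phase.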